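`C[C:7](=[CH2:8])[C:4](F)=[CH2:3].Fc1cc(F)cc([CH:6]=[O:9])c1`

Start with the groups on the reacting atoms. In the diene, C4 carries a fluorine and C7 a methyl group, and C3 and C8 are plain methylene ends. In the aldehyde, C6 carries a hydrogen and an aryl ring with two fluorines, and O9 is the carbonyl oxygen. Here is the reaction as drawn: `C[C:7](=[CH2:8])[C:4](F)=[CH2:3].Fc1cc(F)cc([CH:6]=[O:9])c1>>C[C:7]1=[C:4](F)[CH2:3][C@@H:6](c2cc(F)cc(F)c2)[O:9][CH2:8]1`. Two bonds form, C3-C6 and C8-O9, and a ring of six atoms closes. C4-C7 rises to a double bond, and C3-C4, C7-C8 and C6-O9 each drop to a single bond. The step drawn here, read from left to right, is a hetero-Diels-Alder reaction of a diene with a heterodienophile.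

What would you forecast from these structures alone? The forecaster reasoned that the two ring fluorines should make the carbonyl a somewhat better partner. It thought an aromatic aldehyde still a sluggish one, because the conjugation of ring and carbonyl should be lost on reaching the transition state. For the whole step, the forecaster reasoned that two pi bonds becoming two sigma bonds should pay off. It expected the strong carbonyl pi bond and the lost conjugation to eat into that gain.

Before any energy, fix the ground rules: here the level is ωB97M-V/def2-TZVP//B3LYP-D3(BJ)/def2-SVP in the gas phase, energies are told in electronic energy and a barrier is measured from the separated molecules, save where something else is named. How high is the saddle point? The calculation arrives at a barrier that comes to 23.0 kcal/mol above the separated molecules, in electronic energy at ωB97M-V/def2-TZVP//B3LYP-D3(BJ)/def2-SVP in the gas phase. The blind forecast of 27.0 kcal/mol for the barrier in electronic energy above the separated molecules at ωB97M-V/def2-TZVP//B3LYP-D3(BJ)/def2-SVP in the gas phase came out 4.0 kcal/mol too high.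

Now walk through the kinds of energy. Add the vibrational zero point and you reach a barrier that comes to 24.4 kcal/mol above the separated molecules, in electronic energy with zero-point energy at ωB97M-V/def2-TZVP//B3LYP-D3(BJ)/def2-SVP in the gas phase. Enthalpy brings a barrier that comes to 23.8 kcal/mol above the separated molecules, in enthalpy at ωB97M-V/def2-TZVP//B3LYP-D3(BJ)/def2-SVP in the gas phase. For free energy at one atmosphere, you read a barrier that comes to 37.4 kcal/mol above the separated molecules, in free energy (harmonic, 1 atm) at ωB97M-V/def2-TZVP//B3LYP-D3(BJ)/def2-SVP in the gas phase.

What about the soft vibrations? The treatment of low modes after Grimme gives each vibration an entropy between that of a harmonic oscillator and that of a free rotor, the closer to the rotor the softer the vibration, while zero-point energy and enthalpy stay harmonic. With that treatment you find a barrier that comes to 38.6 kcal/mol above the separated molecules, in free energy (low modes after Grimme, 1 atm) at ωB97M-V/def2-TZVP//B3LYP-D3(BJ)/def2-SVP in the gas phase.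

Now change the standard state. The harmonic treatment then shows a barrier that comes to 35.5 kcal/mol above the separated molecules, in free energy (harmonic, 1 M) at ωB97M-V/def2-TZVP//B3LYP-D3(BJ)/def2-SVP in the gas phase. The treatment after Grimme shows a barrier that comes to 36.7 kcal/mol above the separated molecules, in free energy (low modes after Grimme, 1 M) at ωB97M-V/def2-TZVP//B3LYP-D3(BJ)/def2-SVP in the gas phase.

From where do you count? So far every climb has started at the separated molecules. The two partners also form a complex, and from that minimum you get a barrier that comes to 26.7 kcal/mol above the complex of the two partners, in electronic energy at ωB97M-V/def2-TZVP//B3LYP-D3(BJ)/def2-SVP in the gas phase. In free energy, the same start yields a barrier that comes to 29.6 kcal/mol above the complex of the two partners, in free energy (harmonic, 1 M) at ωB97M-V/def2-TZVP//B3LYP-D3(BJ)/def2-SVP in the gas phase.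

Where does the step lead? The path ends with a reaction energy of -21.1 kcal/mol between the minima at the two ends of the path, in electronic energy at ωB97M-V/def2-TZVP//B3LYP-D3(BJ)/def2-SVP in the gas phase. Beside it stands a reaction energy of -17.6 kcal/mol between the minima at the two ends of the path, in electronic energy at B3LYP-D3(BJ)/def2-SVP in the gas phase. Next comes a reaction energy of -26.0 kcal/mol between the separate, relaxed molecules of the two sides, in electronic energy at ωB97M-V/def2-TZVP//B3LYP-D3(BJ)/def2-SVP in the gas phase. The blind forecast of -17.0 kcal/mol for the reaction energy in electronic energy between the separate, relaxed molecules of the two sides at ωB97M-V/def2-TZVP//B3LYP-D3(BJ)/def2-SVP in the gas phase came out 9.0 kcal/mol too high.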